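One bond has to be made and one broken in `CC(C)[C:6]1=[CH:8][CH:7]=[CH:5][C@@H:9]1[SiH3:3]>>CC(C)[C@@:6]1([SiH3:3])[CH:8]=[CH:7][CH:5]=[CH:9]1`: Si3-C6 forms and Si3-C9 breaks. The frame around them is a five-membered carbon ring, and the reactant shows it with double bonds between C6 and C8 and between C7 and C5. The remaining ring atom, C9, is saturated: it stands between C5 and C6 and bears one hydrogen and the silyl group. The isopropyl group is attached to C6, which has no hydrogen, while C8, C7 and C5 carry one hydrogen each.

Where does the silyl group go? The product has it on C6, the ring neighbour of C9 that bears the isopropyl group, and C9 keeps its hydrogen. C6 now has four single bonds, to the isopropyl group, to silicon, to C8 and to C9. Silicon takes up the valence that the double bond held, and C6-C8 drops to a single bond. At the other end of the silyl shift, C9 has a valence free, and C9-C5 rises to a double bond. C5 can carry only one double bond, and C7-C5 drops to a single bond. The valence this frees at C7 pairs with C8, and C8-C7 rises to a double bond. Read around the ring, the two double bonds have each stepped one position along, and the saturated position has passed from C9 to C6. No other bond changes: the isopropyl group stays on C6, and silicon keeps its three hydrogens. Both structures carry the silyl group on a saturated ring carbon, with C9 in that role in the reactant and C6 in the product.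

No structure was relaxed in a solvent: each number there rests on single points at the gas-phase geometries and is set against the gas phase; energies are electronic, at B3LYP-D3(BJ)/def2-SVP, the barrier counted from the minimum at the reactant end of the path; 0.5 kcal/mol or less counts as about the same. The calculation gives this silyl shift a barrier of 14.7 kcal/mol in the gas phase. Acetonitrile lowers the barrier by 0.1 kcal/mol in the conductor-like model and leaves it unchanged to the tenth of a kcal/mol in SMD: both count as about the same as in the gas phase. Toluene lowers the barrier by 0.1 kcal/mol in the conductor-like model and raises it by 0.1 kcal/mol in SMD: both count as about the same as in the gas phase. Acetonitrile and toluene leave the barrier about where the other does, 0.0 kcal/mol apart, both in the conductor-like model. The charges are IAO charges. The labelled atoms are silicon Si3 and the ring carbons C5, C6, C7, C8 and C9, and at them Si3-C6 forms, Si3-C9 breaks, C9-C5 rises to a double bond, C8-C7 rises to a double bond, C6-C8 drops to a single bond and C7-C5 drops to a single bond. Signs aside, the labelled atoms bear about as much charge at the transition state as at the reactant end of the path. In every 100 steps computed alike whose labelled atoms bear about as much charge, signs aside, at the transition state, acetonitrile in the conductor-like model lowers the barrier in 51, raises it in 16 and leaves it about the same in 33: this step belongs to the 33 with about the same barrier; in SMD acetonitrile leaves this step's barrier about the same.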